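What sits on the reacting atoms? The drawing answers first: `NC(=O)/[CH:2]=[CH:1]/[CH:7]=[CH:5]/CCC[CH:8]=[CH2:9]>>NC(=O)[C@@H:2]1[CH2:9][C@@H:8]2CCC[C@@H:5]2[CH:7]=[CH:1]1`. C2 carries the carboxamide group, C5 carries a three-carbon tether that runs to C8, and C9 is a methylene end. Two bonds form, C5-C8 and C2-C9, so a six-membered ring closes and the tether closes a five-membered ring. C7-C1 rises to a double bond, while C5-C7, C1-C2 and C8-C9 each drop to a single bond.

As drawn, from left to right, this step is an intramolecular Diels-Alder reaction.

The saddle point considered here is cis. What should such a step cost? The forecaster reasoned that the carboxamide group would draw density from the diene. It expected no strong lowering of the barrier from orbital matching, since the alkene would bring no activating group. The forecaster judged that the tether should hold the reacting ends near one another, but that folding the extended reactant into the compact transition state would cost energy. It expected that cost to count against the barrier. For the reaction energy, the forecaster reasoned that two pi bonds would be traded for two sigma bonds and that the diene would lose conjugation with the carboxamide group. It expected the release to stay a little below the ideal case, since a five-membered ring would also be created.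

What has to be fixed before any number can answer? What follows is electronic energy at ωB97M-V/def2-TZVP on geometries from B3LYP-D3(BJ)/def2-SVP in the gas phase, with each barrier counted from the reactant at its lowest located minimum, wherever nothing else is named.

How high is the saddle point, then? The climb comes out as a barrier of 27.8 kcal/mol above the reactant at its lowest located minimum, in electronic energy at ωB97M-V/def2-TZVP//B3LYP-D3(BJ)/def2-SVP in the gas phase. The blind forecast of 27.0 kcal/mol for the barrier in electronic energy above the reactant at its lowest located minimum at ωB97M-V/def2-TZVP//B3LYP-D3(BJ)/def2-SVP in the gas phase turned out 0.8 kcal/mol too low, which counts as a hit.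

Does the kind of energy change that answer? Zero-point energy is the vibrational energy that a molecule keeps even in its lowest state. With it, the climb comes to a barrier of 28.7 kcal/mol above the reactant at its lowest located minimum, in electronic energy with zero-point energy at ωB97M-V/def2-TZVP//B3LYP-D3(BJ)/def2-SVP in the gas phase. Going from electronic energy to electronic energy with zero-point energy at B3LYP-D3(BJ)/def2-SVP in the gas phase moves the barrier, counted from the reactant at its lowest located minimum, by 0.9 kcal/mol: the two values count as about the same. Enthalpy is the next kind to ask about, and it gives a barrier of 27.2 kcal/mol above the reactant at its lowest located minimum, in enthalpy at ωB97M-V/def2-TZVP//B3LYP-D3(BJ)/def2-SVP in the gas phase. Going from electronic energy to enthalpy at B3LYP-D3(BJ)/def2-SVP in the gas phase moves the barrier, counted from the reactant at its lowest located minimum, by 0.6 kcal/mol: the two values count as about the same.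

And free energy? The harmonic treatment gives a barrier of 32.0 kcal/mol above the reactant at its lowest located minimum, in free energy (harmonic, 1 atm) at ωB97M-V/def2-TZVP//B3LYP-D3(BJ)/def2-SVP in the gas phase. Going from electronic energy to free energy (harmonic, 1 atm) at B3LYP-D3(BJ)/def2-SVP in the gas phase raises the barrier, counted from the reactant at its lowest located minimum, by 4.2 kcal/mol. The low modes need their own question, and the treatment after Grimme gives a barrier of 30.9 kcal/mol above the reactant at its lowest located minimum, in free energy (low modes after Grimme, 1 atm) at ωB97M-V/def2-TZVP//B3LYP-D3(BJ)/def2-SVP in the gas phase. Going from electronic energy to free energy (low modes after Grimme, 1 atm) at B3LYP-D3(BJ)/def2-SVP in the gas phase raises the barrier, counted from the reactant at its lowest located minimum, by 3.1 kcal/mol. The standard state is the last choice to examine: the harmonic treatment has a barrier of 32.0 kcal/mol above the reactant at its lowest located minimum, in free energy (harmonic, 1 M) at ωB97M-V/def2-TZVP//B3LYP-D3(BJ)/def2-SVP in the gas phase, and the treatment after Grimme has a barrier of 30.9 kcal/mol above the reactant at its lowest located minimum, in free energy (low modes after Grimme, 1 M) at ωB97M-V/def2-TZVP//B3LYP-D3(BJ)/def2-SVP in the gas phase.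

What do the same geometries give at other levels? With the saddle point and the minima on both sides kept as optimised at B3LYP-D3(BJ)/def2-SVP, the barrier in electronic energy above the reactant at its lowest located minimum in the gas phase comes to 23.1 kcal/mol at B3LYP-D3(BJ)/def2-SVP, 23.2 kcal/mol at B3LYP-D3(BJ)/6-31G(d), 28.6 kcal/mol at ωB97X-D/6-311+G(d,p) and 27.8 kcal/mol at ωB97M-V/def2-TZVP. In electronic energy in the gas phase, the change from B3LYP-D3(BJ)/def2-SVP to B3LYP-D3(BJ)/6-31G(d)//B3LYP-D3(BJ)/def2-SVP moves the barrier, counted from the reactant at its lowest located minimum, by 0.1 kcal/mol: the two values count as about the same. In electronic energy in the gas phase, the change from B3LYP-D3(BJ)/def2-SVP to ωB97X-D/6-311+G(d,p)//B3LYP-D3(BJ)/def2-SVP raises the barrier, counted from the reactant at its lowest located minimum, by 5.5 kcal/mol.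

Where does the step lead? The step ends with a -34.2 kcal/mol reaction energy between the reactant and the product, each at its lowest located minimum, in electronic energy at ωB97M-V/def2-TZVP//B3LYP-D3(BJ)/def2-SVP in the gas phase. The blind forecast of -36.0 kcal/mol for the reaction energy in electronic energy between the reactant and the product, each at its lowest located minimum at ωB97M-V/def2-TZVP//B3LYP-D3(BJ)/def2-SVP in the gas phase turned out 1.8 kcal/mol too low, which counts as a hit. The path itself comes with a -37.5 kcal/mol reaction energy between the minima at the two ends of the path, in electronic energy at ωB97M-V/def2-TZVP//B3LYP-D3(BJ)/def2-SVP in the gas phase. Those same minima carry a -33.2 kcal/mol reaction energy between the minima at the two ends of the path, in electronic energy at B3LYP-D3(BJ)/def2-SVP in the gas phase.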